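Shown `Fc1ccc([N:9]=[N+:2]=[N-:1])cc1.c1ccc(C[C:6]#[CH:8])nc1>>Fc1ccc(-[n:9]2[n:2][n:1][c:6](Cc3ccccn3)[cH:8]2)cc1`, the forecaster thought of a five-membered ring closing across the triple bond. The step drawn here, read from left to right, is a 1,3-dipolar cycloaddition of an azide to an alkyne. Partner A is `[N-:1]=[N+:2]=[N:9]c1ccc(F)cc1`, which bears N1, N2 and N9, and partner B is `[CH:8]#[C:6]Cc1ccccn1`, which bears C6 and C8.

Reading the drawing is easy enough for anyone who has made a few heterocycles. The aryl-bearing nitrogen N9 sits at one end of the azide, N2 sits in the middle, and N1 is the bare terminal nitrogen. C8 is the alkyne carbon that carries a hydrogen, and it keeps that hydrogen in the product. C6 is the other alkyne carbon, and it carries the methylene group that leads to the pyridine ring. Two bonds form: N9-C8 and N1-C6. The three nitrogens and the two alkyne carbons become the five atoms of the new ring. The fluorinated benzene ring stays on N9, and the pyridine ring stays on its methylene group at C6, both untouched in the drawing.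

The forecaster reasoned that the cost of the step would lie in bending both partners toward the ring shape. It thought that some conjugation in the azide and the fluoro-aryl group would be lost as well. The forecaster judged that neither partner carried a strongly activating group. It expected the para-fluoro aryl group to be only mildly withdrawing. It assumed that the methylene spacer would keep the pyridine ring from talking to the triple bond. The frontier orbital gap was expected to stay large for want of a strong donor and acceptor pair. The forecaster concluded that the barrier would be that of an ordinary unactivated pair.

For the geometry, the forecaster expected both new bonds to stay long at the transition state, well short of their product values. It reasoned that N1 would be the more reactive end of the azide. It expected N1-C6 to be the shorter of the two new bonds, with N9-C8 a little longer. The forecaster judged that the transition state would be central.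

Now to the calculation, and energies need a fixed frame. Here, unless something else is named, barriers are counted from the separated molecules and given in electronic energy, in the gas phase, at M06-2X/def2-TZVP//B3LYP-D3(BJ)/def2-SVP.

Pull the saddle-point geometry apart into its two molecules, and each one can be priced on its own, the way one might cost two reagents separately. The electronic distortion energy of partner B at B3LYP-D3(BJ)/def2-SVP in the gas phase, 8.0 kcal/mol, is smaller than that of partner A, 19.6 kcal/mol. Set against the bending is an electronic interaction energy of -12.6 kcal/mol between the two distorted partners at the transition state at B3LYP-D3(BJ)/def2-SVP in the gas phase. The 19.6 kcal/mol of electronic energy to distort partner A, the 8.0 kcal/mol of electronic energy to distort partner B and the electronic interaction energy of -12.6 kcal/mol between them add up to the barrier of 15.0 kcal/mol in electronic energy above the separated molecules at B3LYP-D3(BJ)/def2-SVP in the gas phase.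

The figure for the height of the step, on the frame named above, is a barrier of 23.3 kcal/mol in electronic energy above the separated molecules at M06-2X/def2-TZVP//B3LYP-D3(BJ)/def2-SVP in the gas phase. The blind forecast of 26.0 kcal/mol for the barrier in electronic energy above the separated molecules at M06-2X/def2-TZVP//B3LYP-D3(BJ)/def2-SVP in the gas phase came out 2.7 kcal/mol too high. For the whole step, from starting materials to triazole product, the calculation has a reaction energy that comes to -68.8 kcal/mol in electronic energy between the separate, relaxed molecules of the two sides at M06-2X/def2-TZVP//B3LYP-D3(BJ)/def2-SVP in the gas phase.

Next comes the geometry of the saddle point, which is where a chemist wants to see how the two ends of the azide meet the alkyne. The optimised structure has N9-C8 at 2.19 Å at the transition state. The forecast of 2.30 Å for N9-C8 came out 0.11 Å too long, which counts as a hit. The other new bond comes in as N1-C6 at 2.16 Å. The forecast of 2.20 Å for N1-C6 came out 0.04 Å too long, which counts as a hit. In the closed ring the calculation has N9-C8 at 1.36 Å at the product end of the path and N1-C6 at 1.37 Å.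

Lengths alone leave open how much bonding is present at the saddle point, so the next thing to read is the bond orders. Charges are IAO charges and bond orders are Wiberg bond orders in the IAO basis, at B3LYP-D3(BJ)/def2-SVP. The new links stand with N9-C8 with a bond order of 0.28 at the transition state and N1-C6 with a bond order of 0.30. Inside the old framework of the two molecules, the optimised structure has N2-N1 with a bond order of 2.12 and C8-C6 with a bond order of 2.52. The path has a single stage. On average the two forming bonds stand at 23% of their change in bond order at the transition state. On the look of the transition state, the blind forecast that the transition state would be central does not hold: the transition state is early.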